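Let us begin with what stays the same. Both reactions start from a six-membered ring that holds two adjacent nitrogen atoms and a methyl group. Drawn with labels, the event is the same for both on the board: `C[C:6]1=[C:4](F)[CH2:5][N:9]=[N:1][CH2:8]1>>C[C:6]([C:4](F)=[CH2:5])=[CH2:8].[N:9]#[N:1]`. C5-N9 breaks, C8-N1 breaks, and N1 and N9 leave as the nitrogen molecule. C5-C4 rises to a double bond, C6-C8 rises to a double bond, N1-N9 rises to a triple bond, and C4-C6 drops to a single bond.

Now the one change. The group on C4 is fluoro in `C[C:6]1=[C:4](F)[CH2:5][N:9]=[N:1][CH2:8]1` and difluoromethyl in `C[C:6]1=[C:4](C(F)F)[CH2:5][N:9]=[N:1][CH2:8]1`. C4 carries no breaking bond of its own, yet it stands in two of the bonds that change order. It is bonded directly to C5, one of the two carbons that lose a nitrogen, and it sits two bonds from the other, C8, by way of C6. We put three questions on the board. How high is each barrier? Do C5-N9 and C8-N1 keep pace in each member? Does anything shift at C5?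

What follows is electronic energy at ωB97M-V/def2-TZVP on geometries from B3LYP-D3(BJ)/def2-SVP in the gas phase wherever nothing else is named, with each barrier counted from the reactant at its lowest located minimum. In the calculation, from the fluoro member to the difluoromethyl member the barrier in electronic energy above the reactant at its lowest located minimum at ωB97M-V/def2-TZVP//B3LYP-D3(BJ)/def2-SVP in the gas phase goes up by 1.5 kcal/mol, from 13.7 kcal/mol to 15.2 kcal/mol.

By bond order is meant the Wiberg bond order in the IAO basis, by charge the IAO charge, at B3LYP-D3(BJ)/def2-SVP. We take the transition states member by member, with the breaking bonds C5-N9 and C8-N1 in view. At the transition state of the fluoro member, C5-N9 and C8-N1 are about equally far along, and C8-N1 and C5-N9 are about equally far along at the transition state of the difluoromethyl member. For the place of the saddle point along the path, the transition state is early in both members. Set against each other, the two members are about the same in the mean share of their change in bond order that the two breaking bonds have made, the charge on C8, the charge on N1, the charge on N9 and the synchronicity, all at the transition state.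

Where does each step end? The right-hand sides are `C=C(C)C(=C)F` and `C=C(C)C(=C)C(F)F`, each with the nitrogen molecule. Here the calculation has it that the reaction energy in electronic energy between the separate, relaxed molecules of the two sides at ωB97M-V/def2-TZVP//B3LYP-D3(BJ)/def2-SVP in the gas phase for the fluoro member, -38.9 kcal/mol, is lower than that for the difluoromethyl member, -34.6 kcal/mol.

We return to the barrier once more. Computed a second way, the barrier in electronic energy above the reactant at its lowest located minimum at B3LYP-D3(BJ)/def2-SVP in the gas phase for the difluoromethyl member, 11.8 kcal/mol, is higher than that for the fluoro member, 10.7 kcal/mol.

We turn now to C5, the carbon bonded to C4. The charge on C5 at the transition state of the difluoromethyl member, -0.21 e, is more positive than that at the transition state of the fluoro member, -0.26 e. How does the charge on C5 stand beside the barrier in this pair?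

In this pair the lower barrier in electronic energy above the reactant at its lowest located minimum at ωB97M-V/def2-TZVP//B3LYP-D3(BJ)/def2-SVP in the gas phase goes with the more negative charge on C5 at the transition state.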